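`C[C@:6](c1ncco1)([CH2:7][CH:9]=[CH2:3])[CH:1]=[CH2:4]`

Let us put the bonds on the board. C3-C4 forms and C7-C6 breaks, and these are the only two sigma bonds that the drawing asks us to touch. Around them the double bonds move over. C9-C7 rises to a double bond and C6-C1 rises to a double bond. C3-C9 drops to a single bond and C1-C4 drops to a single bond. The reactant is `C[C@:6](c1ncco1)([CH2:7][CH:9]=[CH2:3])[CH:1]=[CH2:4]`: C6 is the quaternary carbon, and it carries the methyl group, the oxazole ring, the allyl arm through C7 and the vinyl arm through C1. The product is `C/[C:6](c1ncco1)=[CH:1]\[CH2:4][CH2:3][CH:9]=[CH2:7]`, where C6 has become an alkene carbon that still holds the methyl group and the oxazole ring. At the saddle point the reacting atoms form a ring of six atoms, and its shape is a boat.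

We have the saddle point and the minima on both sides optimised at B3LYP-D3(BJ)/def2-SVP, and the other levels are single points on those geometries. How high is the barrier at the geometry's own level? What do the other levels give for it? And what do they give for the reaction energy?

We need a convention for the energies: barriers are counted from the reactant at its lowest located minimum; unless something else is named they are given in electronic energy, in the gas phase, at B3LYP-D3(BJ)/def2-SVP. For the climb to the boat, the barrier in electronic energy above the reactant at its lowest located minimum in the gas phase, always with the saddle point and the minima on both sides as optimised at B3LYP-D3(BJ)/def2-SVP, comes to 32.9 kcal/mol at B3LYP-D3(BJ)/def2-SVP, 35.0 kcal/mol at B3LYP/6-31G(d) and 40.7 kcal/mol at M06-2X/def2-TZVP.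

Next we write down the reaction energies, in the same order of levels. The geometry's own level yields a -7.8 kcal/mol reaction energy in electronic energy between the separate, relaxed molecules of the two sides at B3LYP-D3(BJ)/def2-SVP in the gas phase. Beside it on the board stands a -10.4 kcal/mol reaction energy in electronic energy between the separate, relaxed molecules of the two sides at B3LYP/6-31G(d)//B3LYP-D3(BJ)/def2-SVP in the gas phase. The third entry is a -5.6 kcal/mol reaction energy in electronic energy between the separate, relaxed molecules of the two sides at M06-2X/def2-TZVP//B3LYP-D3(BJ)/def2-SVP in the gas phase.

Now we come to the shifts of the barrier against the geometry's own level. For the one, in electronic energy in the gas phase, the change from B3LYP-D3(BJ)/def2-SVP to B3LYP/6-31G(d)//B3LYP-D3(BJ)/def2-SVP raises the barrier, counted from the reactant at its lowest located minimum, by 2.1 kcal/mol. For the other, in electronic energy in the gas phase, the change from B3LYP-D3(BJ)/def2-SVP to M06-2X/def2-TZVP//B3LYP-D3(BJ)/def2-SVP raises the barrier, counted from the reactant at its lowest located minimum, by 7.8 kcal/mol.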